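`[CH2:6]=[N+:5]=[N-:9].FC(F)(F)[C:3]#[N:7]`

C6-C3 and N9-N7 are the bonds to be made in `[CH2:6]=[N+:5]=[N-:9].FC(F)(F)[C:3]#[N:7]>>FC(F)(F)[C:3]1=[N:7][N:9]=[N:5][CH2:6]1`, and no bond has to be broken outright. The step drawn here, read from left to right, is a 1,3-dipolar cycloaddition of a diazo compound to a nitrile.

What does each molecule bring to the step? The left-hand molecule, `[CH2:6]=[N+:5]=[N-:9]`, is diazomethane, a chain of three atoms: the methylene carbon C6, the central nitrogen N5 and the terminal nitrogen N9. C6 bears two hydrogens and is drawn with a double bond to N5, and N5 with a double bond to N9. N5 carries the formal positive charge and N9 the formal negative charge. The other molecule, `[N:7]#[C:3]C(F)(F)F`, is trifluoroacetonitrile: C3 and N7 share a triple bond, N7 is a terminal atom, and C3 bears the trifluoromethyl group as its one substituent.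

Which ends meet? The two ends of the diazo chain, C6 and N9, each take one end of the nitrile. C6 joins C3, carbon to carbon, and N9 joins N7, nitrogen to nitrogen.

What becomes of the bonds already there? C6-N5 drops to a single bond. C3-N7 drops to a double bond. N5-N9 is drawn as a double bond on both sides of the arrow. The hydrogens on C6 and the trifluoromethyl group on C3 stay in place, and no atom leaves.

What is new in the product? `FC(F)(F)[C:3]1=[N:7][N:9]=[N:5][CH2:6]1` is a five-membered ring of two carbons and three nitrogens, closed by the new C6-C3 and N9-N7 bonds. C3 bears the trifluoromethyl group and a double bond to N7, C6 keeps its two hydrogens, and N5 and N9 carry no formal charge.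

Electronic energies in the gas phase, barriers from the separated molecules; both levels on geometries from B3LYP-D3(BJ)/def2-SVP.

This step's barrier is 11.2 kcal/mol at M06-2X/def2-TZVP and 10.4 kcal/mol at ωB97M-V/def2-TZVP: it moves by -0.8 kcal/mol.

The class's own record, 44 steps computed alike: a median move of -1.7 kcal/mol, eight of ten from -2.8 kcal/mol to -1.0 kcal/mol: this step lies over the upper end of that span.

The barrier at M06-2X/def2-TZVP with the class's median added came within 1.1 kcal/mol of the barrier at ωB97M-V/def2-TZVP in eight of ten or more of these steps: allow for as much on a next step of the class.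

For this step the sum is 9.5 kcal/mol and the barrier at ωB97M-V/def2-TZVP 10.4 kcal/mol: 0.9 kcal/mol apart, within the allowance; the allowance is the longer of the span's two sides, so a step beyond the span's nearer end can still lie within the allowance; taken as it is, the barrier at M06-2X/def2-TZVP misses that at ωB97M-V/def2-TZVP by 0.8 kcal/mol; this step is itself among the 44 steps counted.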